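Note to self on this step, so I can check my instincts later. The forecaster could see the structures, the bonds that change, the level, the medium and what was being asked; it could see no number from the calculation. Here is the reaction as drawn: `[N-:5]=[N+:1]=[O:3].CC(C)C[CH:2]=[C:7](C)C>>CC(C)C[C@@H:2]1[O:3][N:1]=[N:5][C:7]1(C)C`. As drawn, from left to right, this step is a 1,3-dipolar cycloaddition of nitrous oxide to an alkene. Partner A is `[N-:5]=[N+:1]=[O:3]`, which bears N1, O3 and N5, and partner B is `C[C:7](C)=[CH:2]CC(C)C`, which bears C2 and C7.

Read the drawing first. In partner B, C2 and C7 are joined by the double bond. C7 carries two methyl groups, and C2 carries one hydrogen and an isobutyl group. In partner A, O3 and N5 are the end atoms, with N1 between them. O3-C2 and N5-C7 are the new bonds. C2-C7 drops to a single bond. O3-N1 drops to a single bond too. The product is a five-membered ring of C2, O3, N1, N5 and C7.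

From these structures the forecaster reasoned that partner A would be a reluctant dipole. It reasoned that its pi system would be strongly stabilised and that its end atoms would reorganise poorly toward new bonds. The forecaster thought the alkyl groups on the alkene should help a little. It expected the methyl groups on C7 to add a cost for N5. It expected the isobutyl group on C2 to add a mild further cost. The forecaster concluded that all this should show in the barrier above the weakly bound complex.

For the lengths, the forecaster reasoned that N5 would be the more polarisable and more reactive end of partner A. It reasoned that the two methyl groups on C7 would push N5 back, while O3 would reach the less encumbered carbon C2. The forecaster concluded that these effects should roughly offset. It expected two forming bonds of nearly equal length, with N5-C7 slightly under O3-C2. It expected the transition state to be central, midway in bond formation.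

Now the calculation. What follows is electronic energy at ωB97M-V/def2-TZVP on geometries from B3LYP-D3(BJ)/def2-SVP in the gas phase, with each barrier counted from the complex of the two partners, wherever nothing else is named. How high is the step? Level after level on the same structures (the saddle point and the minima on both sides, from B3LYP-D3(BJ)/def2-SVP), the barrier in electronic energy above the complex of the two partners in the gas phase reads 27.4 kcal/mol at B3LYP-D3(BJ)/def2-SVP, 29.4 kcal/mol at B3LYP-D3(BJ)/def2-TZVP, 34.5 kcal/mol at M06-2X/def2-TZVP, 31.5 kcal/mol at ωB97X-D/def2-SVP and 31.6 kcal/mol at ωB97M-V/def2-TZVP. The blind forecast of 29.0 kcal/mol for the barrier in electronic energy above the complex of the two partners at ωB97M-V/def2-TZVP//B3LYP-D3(BJ)/def2-SVP in the gas phase came out 2.6 kcal/mol too low. For the step as a whole, the calculation arrives at a reaction energy of -10.2 kcal/mol in electronic energy between the minima at the two ends of the path at ωB97M-V/def2-TZVP//B3LYP-D3(BJ)/def2-SVP in the gas phase. The path has a single stage.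

Next, the geometry of the saddle point, bond by bond. The optimised structure has an O3-C2 distance of 2.11 Å at the transition state. The forecast of 2.24 Å for O3-C2 came out 0.13 Å too long, which counts as a hit. The other new bond comes in with an N5-C7 distance of 2.03 Å. The forecast of 2.18 Å for N5-C7 came out 0.15 Å too long, which counts as a hit. In the product these contacts have become bonds, with an O3-C2 distance of 1.45 Å at the product end of the path and an N5-C7 distance of 1.49 Å.

Who pays for reaching the saddle geometry? The electronic distortion energy of partner B at B3LYP-D3(BJ)/def2-SVP in the gas phase, 10.7 kcal/mol, is smaller than that of partner A, 35.5 kcal/mol. Set against that distortion stands an electronic interaction energy of -22.6 kcal/mol between the two distorted partners at the transition state at B3LYP-D3(BJ)/def2-SVP in the gas phase. Then the orbitals: the gap from the HOMO of partner A to the LUMO of partner B at B3LYP-D3(BJ)/def2-SVP, 9.9 eV, is larger than the gap from the HOMO of partner B to the LUMO of partner A at B3LYP-D3(BJ)/def2-SVP, 5.8 eV.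

One convention for everything from here on: bond orders are Wiberg bond orders in the IAO basis and charges are IAO charges, at B3LYP-D3(BJ)/def2-SVP. Which way does charge move? Partner B has given up 0.20 e of charge at the transition state, and partner A has taken up 0.20 e of charge at the transition state.

How far have the bonds come at the saddle point? The structure shows O3-C2 with a bond order of 0.32 at the transition state and N5-C7 with a bond order of 0.41. Within the old frameworks it shows O3-N1 with a bond order of 1.38, C2-C7 with a bond order of 1.43 and N5-N1 with a bond order of 2.08. O3-C2 has covered 35% of the way to its product bond order, and N5-C7 has covered 44% of the way to its product bond order. On average the two forming bonds stand at 39% of their change in bond order. The calculation also assigns a synchronicity of 0.89 at the transition state. The blind forecast that the transition state would be central does not hold: the saddle point is early.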